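`C[C:7](Cl)=[C:6]=O.CC(C)[C:2](C)=[C:9]=O`

C7 carries a methyl group and a chlorine atom and is doubly bonded to C6, the carbonyl carbon of `C[C:7](Cl)=[C:6]=O`. C2 carries a methyl group and an isopropyl group and is doubly bonded to C9, the carbonyl carbon of `CC(C)[C:2](C)=[C:9]=O`. The product is drawn as `CC(C)[C@@:2]1(C)[C:6](=O)[C@:7](C)(Cl)[C:9]1=O`. The step drawn here, read from left to right, is a [2+2] cycloaddition of two ketenes to a cyclobutane-1,3-dione.

Neither C7 nor C2 has a hydrogen atom on it, and each has two substituents besides its double bond to the neighbouring carbon. Both share a methyl group; the chlorine atom on C7 faces the isopropyl group on C2 as the difference between the two partners. C6 and C9 have no substituents at all: each is bonded just to its neighbouring carbon and to its oxygen.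

The new connections run crosswise between the molecules. C7-C9 forms, joining the chlorine-bearing carbon to the carbonyl carbon of the other ketene. C6-C2 forms as well, joining the carbonyl carbon of the chlorine-bearing ketene to the carbon with the isopropyl group. Within the two ketenes, C7-C6 drops to a single bond and C2-C9 drops to a single bond. The carbon-oxygen double bonds are drawn on both sides of the arrow. Two bonds form, and none breaks.

New in the product is a ring of four carbon atoms in which two carbonyl carbons alternate with two saturated carbons. C7 now bears its chlorine atom and methyl group beside two ring bonds, C2 its methyl and isopropyl groups beside two ring bonds, and the product as drawn has a defined configuration at both.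

Electronic energies in the gas phase, barriers from the separated molecules; both levels on geometries from B3LYP-D3(BJ)/def2-SVP. This step's barrier reads 22.4 kcal/mol at M06-2X/def2-TZVP and 22.0 kcal/mol at ωB97M-V/def2-TZVP, a move by -0.4 kcal/mol. That move has a median of -0.4 kcal/mol in its class (99 steps computed alike) and runs from -1.3 kcal/mol to +0.2 kcal/mol in eight of ten: this step lies inside that span. Between M06-2X/def2-TZVP and ωB97M-V/def2-TZVP the class's median move is small, -0.4 kcal/mol: on a next step of this class computed alike it is the allowance that counts: 0.9 kcal/mol around the barrier at M06-2X/def2-TZVP with the median added, as in eight of ten or more of these steps. On this step itself 22.4 kcal/mol with the median added gives 22.0 kcal/mol, 0.0 kcal/mol from the 22.0 kcal/mol at ωB97M-V/def2-TZVP: within that allowance; taken as it is, the barrier at M06-2X/def2-TZVP misses that at ωB97M-V/def2-TZVP by 0.4 kcal/mol; this step is one of the 99 steps counted.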